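Question: how high is the barrier of the step below, and what does that answer depend on?

In the sulfine `Fc1c(F)c(F)c(/[CH:1]=[S+:2]/[O-:5])c(F)c1F`, C1 bears a pentafluorophenyl group and a hydrogen and is double-bonded to S2, which carries O5. In the alkene `CS[CH:8]=[CH2:4]`, C8 bears a methylthio group and is double-bonded to C4, a methylene end. The step is drawn as `Fc1c(F)c(F)c(/[CH:1]=[S+:2]/[O-:5])c(F)c1F.CS[CH:8]=[CH2:4]>>CS[C@H:8]1[C@@H:1](c2c(F)c(F)c(F)c(F)c2F)[S:2][O:5][CH2:4]1`.

The step drawn here, read from left to right, is a 1,3-dipolar cycloaddition of a sulfine (a thiocarbonyl oxide) to an alkene.

Two bonds form: C1-C8 and O5-C4. C1-S2 drops to a single bond, and C8-C4 drops to a single bond. The product holds a five-membered ring of C1, C8, C4, O5 and S2.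

The forecaster reasoned that the pentafluorophenyl group would make C1 electrophilic. It reasoned that the methylthio group would make C4 the nucleophilic end. It argued that this pairing of the two ends should bring the barrier below that of an unactivated addition, but it was mistaken in pairing them, since in the drawn step C1 bonds to C8 and C4 to O5. It assumed that the addition would still need appreciable distortion of both partners. The forecaster reasoned that two strong sigma bonds would replace two weak pi interactions, so the reaction should run downhill.

For the answer in numbers, energies are given in electronic energy at ωB97M-V/def2-TZVP//B3LYP-D3(BJ)/def2-SVP in the gas phase, unless something else is named, and a barrier is counted from the separated molecules. On that convention the step has a barrier in electronic energy above the separated molecules at ωB97M-V/def2-TZVP//B3LYP-D3(BJ)/def2-SVP in the gas phase that comes to 20.2 kcal/mol. The blind forecast of 18.0 kcal/mol for the barrier in electronic energy above the separated molecules at ωB97M-V/def2-TZVP//B3LYP-D3(BJ)/def2-SVP in the gas phase came out 2.2 kcal/mol too low.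

The first part of the question concerns the kind of energy, and the count moves on from that bare electronic value. Zero-point energy brings a barrier in electronic energy with zero-point energy above the separated molecules at ωB97M-V/def2-TZVP//B3LYP-D3(BJ)/def2-SVP in the gas phase that comes to 21.7 kcal/mol. Enthalpy brings a barrier in enthalpy above the separated molecules at ωB97M-V/def2-TZVP//B3LYP-D3(BJ)/def2-SVP in the gas phase that comes to 21.1 kcal/mol.

The next barrier is the difference between the saddle point and the starting point that enters the rate constant of a step.

The harmonic treatment yields a barrier in free energy (harmonic, 1 atm) above the separated molecules at ωB97M-V/def2-TZVP//B3LYP-D3(BJ)/def2-SVP in the gas phase that comes to 34.6 kcal/mol. A second treatment of the low modes yields a barrier in free energy (low modes after Grimme, 1 atm) above the separated molecules at ωB97M-V/def2-TZVP//B3LYP-D3(BJ)/def2-SVP in the gas phase that comes to 35.8 kcal/mol. The other standard state brings a barrier in free energy (harmonic, 1 M) above the separated molecules at ωB97M-V/def2-TZVP//B3LYP-D3(BJ)/def2-SVP in the gas phase that comes to 32.7 kcal/mol. Its counterpart with the Grimme treatment is a barrier in free energy (low modes after Grimme, 1 M) above the separated molecules at ωB97M-V/def2-TZVP//B3LYP-D3(BJ)/def2-SVP in the gas phase that comes to 33.9 kcal/mol.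

The second part of the question concerns where the count starts. The two partners also form a complex, the minimum at the reactant end of the path, and from there the step shows a barrier in electronic energy above the complex of the two partners at ωB97M-V/def2-TZVP//B3LYP-D3(BJ)/def2-SVP in the gas phase that comes to 27.0 kcal/mol. For the free energy, that same zero yields a barrier in free energy (low modes after Grimme, 1 atm) above the complex of the two partners at ωB97M-V/def2-TZVP//B3LYP-D3(BJ)/def2-SVP in the gas phase that comes to 28.7 kcal/mol. Counted from the complex of the two partners the barrier in electronic energy at B3LYP-D3(BJ)/def2-SVP in the gas phase is 11.9 kcal/mol higher than counted from the separated molecules. Keep basis-set superposition in mind: with a double-zeta basis, partners that sit close use each other's basis functions, so the complex and the saddle point both come out a few kcal/mol too low relative to the separated molecules.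

Where the step leads comes last. The path ends with a reaction energy in electronic energy between the minima at the two ends of the path at ωB97M-V/def2-TZVP//B3LYP-D3(BJ)/def2-SVP in the gas phase that comes to -23.7 kcal/mol. The geometry method shows a reaction energy in electronic energy between the minima at the two ends of the path at B3LYP-D3(BJ)/def2-SVP in the gas phase that comes to -25.1 kcal/mol. The two sides show a reaction energy in electronic energy between the separate, relaxed molecules of the two sides at ωB97M-V/def2-TZVP//B3LYP-D3(BJ)/def2-SVP in the gas phase that comes to -31.1 kcal/mol. Concerning the energy of the whole step, the blind forecast of -28.0 kcal/mol for the reaction energy in electronic energy between the separate, relaxed molecules of the two sides at ωB97M-V/def2-TZVP//B3LYP-D3(BJ)/def2-SVP in the gas phase came out 3.1 kcal/mol too high.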